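`CS[C:6](=[S:2])[O:9][CH2:7][C@@H:8](C)C(C)C`

In the reactant, C6 bears a methylthio group, a double bond to S2 and a single bond to O9; O9 is bonded to the methylene carbon C7, and C7 is joined to C8, which carries H8, a methyl group and an isopropyl group. The step is drawn as `CS[C:6](=[S:2])[O:9][CH2:7][C@@H:8](C)C(C)C>>CS[C:6]([SH:2])=[O:9].CC(C)[C:8](C)=[CH2:7]`. The step drawn here, read from left to right, is a Chugaev elimination. Three drawn changes define the step: H8-S2 forms, H8-C8 breaks and C7-O9 breaks. In the drawing, C8-C7 rises to a double bond, O9-C6 rises to a double bond and C6-S2 drops to a single bond. S2, C6, O9, C7, C8 and H8 are the reacting atoms, and at the transition state they form a ring of six atoms.

The forecaster expected the barrier to be lowered by the methyl and isopropyl groups on C8, since they should stabilize positive character developing there, but mistook the site: in a Chugaev elimination such character develops on the carbon that loses the oxygen, here C7. The forecaster reasoned that H8-C8 would change before H8-S2, since sulfur should be a good acceptor and those alkyl groups should weaken the carbon-hydrogen bond. The forecaster judged that the transition state would be central, since H8 should be in mid-transfer and C7-O9 should be only starting to stretch. The path was expected to run in one continuous stage through a single saddle point, with no intermediate.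

Along the path, energies are given in electronic energy at B3LYP-D3(BJ)/def2-SVP in the gas phase, unless something else is named, and a barrier is counted from the minimum at the reactant end of the path. For the bonds, charges are IAO charges and bond orders are Wiberg bond orders in the IAO basis. The bonds to watch on the climb are those around H8, together with C7-O9: at 52% of the stretch of the path in which the bonds change the electronic energy at B3LYP-D3(BJ)/def2-SVP in the gas phase is 35.1 kcal/mol above the minimum at the reactant end of the path, with H8-S2 at 1.96 Å (bond order 0.15), H8-C8 at 1.13 Å (0.74), C7-O9 at 1.86 Å (0.58).

Where does the transition state lie? The transition state comes at 68% of the stretch of the path in which the bonds change. The blind forecast that the transition state would be central holds: the three forming and breaking bonds have made 44% of their change in bond order at the transition state, on average: by that measure (under 40% early, over 60% late) it is central; where it lies on the way, in per cent of the stretch, is another measure.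

How high is that saddle point? The calculation gives a barrier of 43.4 kcal/mol in electronic energy above the minimum at the reactant end of the path at ωB97M-V/def2-TZVP//B3LYP-D3(BJ)/def2-SVP in the gas phase. On the path itself, the computed profile has a barrier of 37.8 kcal/mol in electronic energy above the minimum at the reactant end of the path at B3LYP-D3(BJ)/def2-SVP in the gas phase. The blind forecast of 32.0 kcal/mol for the barrier in electronic energy above the minimum at the reactant end of the path at B3LYP-D3(BJ)/def2-SVP in the gas phase lies 5.8 kcal/mol under the calculated value.

Do H8-C8 and H8-S2 change together or one after the other? The blind forecast that H8-C8 would change before H8-S2 along the path does not hold: along the path H8-C8 and H8-S2 change together. Taken bond by bond, H8-C8 reaches half of its change at 74% of the stretch of the path in which the bonds change, and H8-S2 reaches half of its change at 75% of that stretch. The carbon-oxygen bond has its own value: C7-O9 reaches half of its change at 60% of that stretch. At the transition state C7-O9 is thus further broken than the forecaster expected in guessing that it would be only starting to stretch.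

How many stages does the path pass through? The blind forecast that the path would run in one stage holds: the path has a single stage.

Past the saddle point, the atoms to look at are H8 and S2: at 97% of the stretch of the path in which the bonds change the electronic energy at B3LYP-D3(BJ)/def2-SVP in the gas phase is 22.9 kcal/mol above the minimum at the reactant end of the path, with H8-S2 at 1.37 Å (bond order 0.88), H8-C8 at 1.88 Å (0.07), C7-O9 at 2.30 Å (0.05). At 97% of that stretch the path is not yet at its end: the energy there lies 18.4 kcal/mol above the minimum at the product end of the path. The calculation has a reaction energy of 4.5 kcal/mol in electronic energy between the minima at the two ends of the path at B3LYP-D3(BJ)/def2-SVP in the gas phase.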